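The forecaster could see the structures, the bonds that change, the level and the medium; it could see no number of the calculation. The reaction as drawn is `C[Se@:9](=[O:5])[CH2:1][CH2:3]c1ccco1>>C[Se:9][OH:5].c1coc([CH:3]=[CH2:1])c1`.

The step drawn here, read from left to right, is a selenoxide syn elimination.

What do the structures show? Se9 carries a methyl group, O5 and the chain through C1, and C3 carries H3 and a furan ring. The H3-O5 bond forms, while H3-C3 and C1-Se9 break. C3-C1 rises to a double bond, and Se9-O5 drops to a single bond. The two products are `C[Se:9][OH:5]`, which keeps O5 on selenium, and `[CH2:1]=[CH:3]c1ccco1`, in which C1 and C3 make up the vinyl group on the furan ring. At the transition state H3, C3, C1, Se9 and O5 form a ring of five atoms.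

How high should the barrier be? The forecaster reasoned that the furan ring should lower the barrier, since partial negative charge at C3 would spread into that ring.

Where should H3 stand at the saddle point? The forecaster pictured H3 roughly midway in its transfer. It reasoned that O5 would act as a strong base.

What kind of transition state should that give? The forecaster reasoned that a weak carbon-selenium bond would break and that a conjugated alkene would form. It concluded that the transition state would be central.

Now the hydrogen itself. For the bond that breaks at H3, the calculation has an H3-C3 distance of 1.11 Å at the reactant end of the path and then an H3-C3 distance of 1.34 Å at the transition state. The forecast of 1.35 Å for H3-C3 is 0.01 Å longer than the calculated value and counts as a hit.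

The new bond at oxygen reaches an H3-O5 distance of 0.97 Å at the product end of the path, and the saddle point itself has an H3-O5 distance of 1.29 Å at the transition state. The forecast of 1.30 Å for H3-O5 is 0.01 Å longer than the calculated value and counts as a hit.

What of the carbon-selenium bond? In the calculation it has a C1-Se9 distance of 2.01 Å at the reactant end of the path and then a C1-Se9 distance of 2.36 Å at the transition state. That same optimised structure has an angle H3-C3-C1-Se9 of -5° at the transition state.

How high is the pass? The level is ωB97M-V/def2-TZVP//B3LYP-D3(BJ)/def2-SVP in the gas phase and the energies are given in free energy (low modes after Grimme, 1 atm), unless something else is named; a barrier is counted from the reactant at its lowest located minimum. Between the two sides of the drawn step stands a reaction energy of -15.8 kcal/mol in free energy (low modes after Grimme, 1 atm) between the separate, relaxed molecules of the two sides at ωB97M-V/def2-TZVP//B3LYP-D3(BJ)/def2-SVP in the gas phase. The climb comes out as a barrier of 19.9 kcal/mol in free energy (low modes after Grimme, 1 atm) above the reactant at its lowest located minimum at ωB97M-V/def2-TZVP//B3LYP-D3(BJ)/def2-SVP in the gas phase. The blind forecast of 17.0 kcal/mol for the barrier in free energy (low modes after Grimme, 1 atm) above the reactant at its lowest located minimum at ωB97M-V/def2-TZVP//B3LYP-D3(BJ)/def2-SVP in the gas phase lies 2.9 kcal/mol under the calculated value.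

How far have the bonds come at the saddle point? Bond orders are Wiberg bond orders in the IAO basis and charges are IAO charges, at B3LYP-D3(BJ)/def2-SVP. The two bonds at the hydrogen show a bond order of 0.47 for H3-C3 at the transition state and a bond order of 0.41 for H3-O5. The bond order of C1-Se9 at the transition state, 0.54, is larger than that of H3-C3, 0.47. Between the heavy atoms, the computed structure has a bond order of 1.27 for C3-C1 at the transition state and a bond order of 1.09 for Se9-O5.

Which atoms change in charge? Se9 carries 1.10 e on Se9 at the reactant end of the path and then 0.78 e on Se9 at the transition state. O5 carries -0.88 e on O5 at the reactant end of the path and then -0.71 e on O5 at the transition state. H3 carries 0.16 e on H3 at the reactant end of the path and then 0.24 e on H3 at the transition state.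

What does the path look like as a whole? H3-C3 has covered 49% of the way to its product bond order, and H3-O5 has covered 47% of the way to its product bond order. At the transition state, H3-C3 and H3-O5 are about equally far along, and along the path H3-C3 and H3-O5 change together. For the carbon-selenium bond, C1-Se9 has covered 36% of the way to its product bond order at the transition state. Across the step, on average the three forming and breaking bonds stand at 44% of their change in bond order. The computed path has a synchronicity of 0.91 at the transition state. As for its course, along the path the bonds change in one stage. The blind forecast that the transition state would be central holds: this is a central transition state.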